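`COc1ccc([C:8]#[N+:9][CH2-:6])cc1.FC(F)C[C:2]#[CH:4]`

I have to make two bonds: C8-C2 and C6-C4. The drawing marks no bond as broken. The reaction as drawn is `COc1ccc([C:8]#[N+:9][CH2-:6])cc1.FC(F)C[C:2]#[CH:4]>>COc1ccc([C:8]2=[N:9][CH2:6][CH:4]=[C:2]2CC(F)F)cc1`.

I read the left side atom by atom. C8 carries the benzene ring with its methoxy group. C8 is triple-bonded to N9, and N9 bears the positive formal charge. N9 is joined to C6, a methylene carbon with the negative formal charge. So one partner offers a chain of three atoms: C8, N9 and C6. The other partner has a terminal triple bond. C4 carries the hydrogen at its end. C2 carries the difluoroethyl chain.

Now the right side. Both formal charges are gone. The product holds a five-membered ring. In that ring, C8 is bonded to N9 and C2, and C6 is bonded to N9 and C4. C2-C4 and C8-N9 are each drawn as a double bond, where the left side has a triple bond. C4 keeps its hydrogen, and C6 keeps its two. The benzene ring on C8 and the chain on C2 stay outside the ring.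

As drawn, from left to right, this step is a 1,3-dipolar cycloaddition of a nitrile ylide to an alkyne.

I fix my terms before I walk the path. Unless something else is named, an energy here is an electronic energy at B3LYP-D3(BJ)/def2-SVP in the gas phase, and a barrier is counted from the complex of the two partners. Charges are IAO charges and bond orders are Wiberg bond orders in the IAO basis. Along the path the bonds change in one stage.

I watch the four atoms C8, C2, C6 and C4. In the calculation, at 3% of the stretch of the path in which the bonds change the electronic energy at B3LYP-D3(BJ)/def2-SVP in the gas phase is 8.0 kcal/mol above the complex of the two partners, with C8-C2 at 2.72 Å (bond order 0.06), C6-C4 at 2.83 Å (0.06).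

Where does the transition state lie? The transition state comes at 30% of the stretch of the path in which the bonds change.

How high is the barrier? Here the calculation finds an 11.6 kcal/mol barrier in electronic energy above the complex of the two partners at B3LYP-D3(BJ)/def2-SVP in the gas phase. Beside it stands an 11.5 kcal/mol barrier in electronic energy above the complex of the two partners at ωB97M-V/def2-TZVP//B3LYP-D3(BJ)/def2-SVP in the gas phase.

How far have the bond changes come at that saddle point? Judged by how far the bond changes have come at the transition state, 20% on average (under 40% early, over 60% late), the transition state is early; the per cent of the stretch says where it lies on the way, which is another measure.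

I turn to C8-C2 and C6-C4 once more, on the other side of the barrier. In the computed path, at 74% of the stretch of the path in which the bonds change the electronic energy at B3LYP-D3(BJ)/def2-SVP in the gas phase is 30.6 kcal/mol below the complex of the two partners, with C8-C2 at 2.04 Å (bond order 0.76), C6-C4 at 1.71 Å (0.90). At 74% of that stretch the path is not yet at its end: the energy there lies 54.3 kcal/mol above the minimum at the product end of the path. In the calculation the step as a whole has a reaction energy in electronic energy between the minima at the two ends of the path at B3LYP-D3(BJ)/def2-SVP in the gas phase that comes to -84.9 kcal/mol.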